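`[RhH2+:1]<-1<-2(<-[P:5](CC[P:4]1(C)C)(C)C)(<-[OH]C)<-[CH:3](CN(C)[C@H]1[C@H](N(C)C(=O)c3ccc(cc3)O)CCCC1)=[CH2:6]2`

Our organic partner is a terminal alkene, C3-C6, which sits on Rh1 through both of its carbons. From C3 a methylene group leads to a tertiary amine nitrogen with a methyl group, and that nitrogen stands on a cyclohexane ring. The neighbouring ring carbon bears a second nitrogen, which has its own methyl group and forms an amide with a para-hydroxybenzoyl group. Here is the step on the board: `[RhH2+:1]<-1<-2(<-[P:5](CC[P:4]1(C)C)(C)C)(<-[OH]C)<-[CH:3](CN(C)[C@H]1[C@H](N(C)C(=O)c3ccc(cc3)O)CCCC1)=[CH2:6]2>>[RhH+:1]<-1(<-[P:4](C)(C)CC[P:5]1(C)C)([C@@H:3]([CH3:6])CN(C)[C@H]1[C@@H](CCCC1)N(C(=O)c1ccc(cc1)O)C)<-[OH]C`. An arrow shows a ligand atom that lends electrons to the metal, and arrows from neighbouring carbons stand for one side-on hold. In the starting complex Rh1 holds bis(dimethylphosphino)ethane and methanol. Rh1 also holds H1 and a further hydrogen, and the phenol and amide at the far end of the partner stay out of the metal's grip in both drawings. The whole carries one positive charge overall, and no counterion was included. Both geometries and energies rest on a neural network potential, OrbMol v2. The atoms we watch are H1, C3 and C6, all gathered around Rh1. The step is an insertion of an alkene into one rhodium-hydrogen bond of a cationic dihydride. C6-H1 forms while Rh1-H1 and Rh1-C6 turn into an agostic contact. In the drawing of the end, C3 is an alkyl carbon on Rh1 and a new stereocentre, and C6 is a methyl group that carries the former H1.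

Now the drawing leaves us some questions. Must the alkene swing round on Rh1 before H1 can reach C6? The alkene starts lined up with the bond from Rh1 to H1, so no turn is in the barrier. Does the new methyl group leave the metal altogether? At the end H1 and C6 are held by Rh1 in an agostic contact that is not drawn.

How far along is the hydrogen at the saddle point? Rh1-H1 moves from 1.58 Å at the start to 1.61 Å in the transition structure and to 1.82 Å at the end. Rh1-C6 is 2.26 Å at the start, 2.23 Å at the saddle point and 2.30 Å at the end. The angle Rh1-H1-C6 goes from 70° at the start to about 90° in the transition structure and to 97° at the end. What happens to the carbon framework of the alkene? At the saddle point C3-C6 is 1.42 Å; it is 1.37 Å at the start and 1.49 Å at the end. At the transition state Rh1-C3 is 2.16 Å, at the end 2.07 Å. Which phosphorus feels the change on the metal, P4 or P5? At the saddle point Rh1-P5 reads 2.32 Å; it is 2.36 Å at the start and 2.23 Å at the end. Rh1-P4 is 2.25 Å at the start, 2.30 Å at the saddle and 2.36 Å at the end. And the new bond itself? At the end C6-H1 measures 1.19 Å. The saddle-point length of C6-H1 is left out, as the method fixes it less well.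

Then we turn to the energies. OrbMol v2 approximates ωB97M-V/def2-TZVPD, and a small network taught at that level on like steps corrected its electronic energies. What do these numbers leave out? Zero-point energy is left out of the electronic energies, while a hydrogen moves in this step. Barriers start from the first minimum, in gas-phase electronic energy. On this scale the step faces an activation barrier of 4.5 kcal/mol. One initial conformer stands behind the barrier. And where does the walk finish? The end lies at -0.3 kcal/mol against the start, which counts as level. What about other arrangements around Rh1? Forms with the ligands rearranged were not computed.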